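What has to change in `CC(=O)[N-:8]/[N+:1](C)=[N:4]/C.C/[CH:3]=[CH:9]/CC#N>>CC(=O)[N:8]1[N:1](C)[N:4](C)[C@H:9](CC#N)[C@H:3]1C`? N4-C9 and N8-C3 are the two bonds to be made. N4-N1 drops to a single bond, and C9-C3 drops to a single bond. Neither of these two breaks: each is a double bond as drawn on the left and a single bond in the product.

Which atoms carry these bonds on the nitrogen side? The partner `C/[N:4]=[N+:1](\C)[N-:8]C(C)=O` is an open chain of three nitrogens, N8, N1 and N4. N8, at one end, carries the acetyl group and a formal negative charge. N1, in the middle, carries a methyl group and a formal positive charge. N4, at the other end, carries a methyl group and is joined to N1 by the double bond. The two ends of the chain take the new bonds, and the middle atom takes none.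

What do they meet on the carbon side? The partner `C/[CH:3]=[CH:9]/CC#N` has its double bond between C3 and C9, drawn trans. C3 carries a methyl group and C9 a cyanomethyl group. The cyano group takes no part in the bond changes.

Which end meets which? N4, with its methyl group, joins C9, the carbon with the cyanomethyl group. N8, with its acetyl group, joins C3, the carbon with the methyl group.

What comes out? The product `CC(=O)[N:8]1[C@H:3](C)[C@@H:9](CC#N)[N:4](C)[N:1]1C` is a ring of five atoms: N8 is joined to N1, N1 to N4, N4 to C9, C9 to C3, and C3 back to N8. The formal charges of the chain are gone, and all three nitrogens are neutral. Both new bonds come in the same step, and its transition state has the endo shape.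

How high is the barrier of this step? No structure was relaxed in a solvent: each number there rests on single points at the gas-phase geometries and is set against the gas phase; energies are electronic, at B3LYP-D3(BJ)/def2-SVP, the barrier counted from the complex of the two partners; 0.5 kcal/mol or less counts as about the same. For the endo transition state, the calculation gives a barrier of 15.4 kcal/mol in the gas phase. For acetonitrile, the conductor-like model raises the barrier by 1.3 kcal/mol; SMD raises it by 1.5 kcal/mol. For toluene, the conductor-like model raises the barrier by 0.8 kcal/mol; SMD raises it by 0.8 kcal/mol. Between the two solvents in the conductor-like model the barrier differs by 0.5 kcal/mol, which counts as about the same.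

Charges are IAO charges. The labelled atoms are N8, N1 and N4 of the nitrogen chain and C3 and C9 of the carbon partner, and at them N4-C9 and N8-C3 form and N4-N1 and C9-C3 drop to single bonds. At the transition state the labelled atoms bear 0.31 e less charge, signs aside, than at the reactant end of the path. Of every 100 steps computed alike whose labelled atoms bear over 0.10 e less charge, signs aside, at the transition state, acetonitrile in the conductor-like model lowers the barrier in 31, leaves it about the same in 35 and raises it in 34: this step is one of the 34 with the higher barrier; in SMD acetonitrile raises this step's barrier.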